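The trifluoromethyl member: `CC(C)(C(F)(F)F)[C:8]#[CH:9].C[S:5][OH:3]>>CC(C)(C(F)(F)F)/[CH:8]=[CH:9]/[S@:5](C)=[O:3]`. The propanoyl member: `CCC(=O)C(C)(C)[C:8]#[CH:9].C[S:5][OH:3]>>CCC(=O)C(C)(C)/[CH:8]=[CH:9]/[S@:5](C)=[O:3]`. The two reactions drawn here belong to one class: read from left to right, each is a syn addition of a sulfenic acid to an alkyne over five centres, giving the vinyl sulfoxide.

Same in both members: the partner is the sulfenic acid, with a methyl group on S5, S5 bonded to O3, and O3 carrying H3. The alkyne end is the same too: C9 is the terminal carbon with its one hydrogen, C8 is the internal alkyne carbon, and C8 is bonded to a saturated carbon that carries two methyl groups. Two bonds form, C8-H3 and C9-S5, and one breaks, O3-H3. C8-C9 is drawn triple in the alkyne and double in the product. On the sulfur side, O3 ends up doubly bonded to S5, which keeps its methyl group. The one changed group is the fourth substituent on that saturated carbon: three fluorines on a single carbon in the trifluoromethyl member, a carbonyl carbon with an ethyl chain in the propanoyl member. It stands on no reacting atom but on a neighbour of one: the saturated carbon lies between it and C8. The products are the vinyl sulfoxides, with the former H3 on C8, S5 on C9 and the changed group still in place.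

A barrier means, for both members, the height above the separated molecules; the geometries come from B3LYP-D3(BJ)/def2-SVP for both levels; electronic energy and the gas phase apply to every barrier here; two barriers that lie 1.0 kcal/mol or less apart count as too close to call. The barriers at B3LYP/def2-SVP are 13.2 kcal/mol for the trifluoromethyl member and 15.5 kcal/mol for the propanoyl member; the trifluoromethyl member's is the lower by 2.3 kcal/mol. The trifluoromethyl member comes to a barrier of 7.3 kcal/mol at B3LYP-D3(BJ)/def2-SVP, the propanoyl member to one of 8.6 kcal/mol; the gap is 1.3 kcal/mol, and the lower barrier is the trifluoromethyl member's. With the change of level the trifluoromethyl member's barrier moves by -5.9 kcal/mol and the propanoyl member's by -6.9 kcal/mol; the gap, the propanoyl member's barrier less the trifluoromethyl member's, goes from +2.3 kcal/mol to +1.3 kcal/mol: a move of 1.0 kcal/mol. Among 274 counted pairs that 197 reactions of the class form, barriers move by 6.4 kcal/mol in the median, gaps by 0.5 kcal/mol, each taken without its sign; in eight of ten pairs the gap moves by 1.0 kcal/mol at most; counted over the 125 pairs whose gap is called at B3LYP/def2-SVP: the same order at B3LYP-D3(BJ)/def2-SVP in 93, the other order in 1, too close to call in 31; this pair is one of those counted. When a further pair of the class is taken up, carry the gap over from B3LYP/def2-SVP to B3LYP-D3(BJ)/def2-SVP unchanged and allow 1.0 kcal/mol, which covers eight cases of ten; the barriers themselves move at least twice as far: 6.4 kcal/mol in the median against 0.5 kcal/mol; how true either level is lies outside these numbers. This pair's own move of the gap, 1.0 kcal/mol, lies within the 1.0 kcal/mol that covers eight cases of ten; the pair's order holds: the trifluoromethyl member has the lower barrier at B3LYP/def2-SVP and at B3LYP-D3(BJ)/def2-SVP.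

How often such an estimate holds was counted on some computed cases of the class; for further cases it may hold less often.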